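Which bonds have to be made and which have to give way in `O=C1CC[N+:4](=[CH2:5])[N-:9]1.CCC[CH:8]=[CH2:1]>>CCC[C@@H:8]1[CH2:5][N:4]2CCC(=O)[N:9]2[CH2:1]1`? C5-C8 forms and N9-C1 forms. C5-N4 drops to a single bond, and C8-C1 drops to a single bond. What do the structures say about these atoms? In the five-membered ring of the dipole, N4 carries the formal positive charge and N9 the formal negative charge, while C5 is the methylene end on N4. In the alkene, C8 bears the propyl group and C1 is the methylene end. In the product both formal charges are gone, and N4, C5, C8, C1 and N9 make up a new five-membered ring.

As drawn, from left to right, this step is a 1,3-dipolar cycloaddition of an azomethine imine to an alkene.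

What has to be known about the calculation before any height can be trusted as a number? The saddle point, which has the exo shape, and the minima on both sides were optimised at B3LYP-D3(BJ)/def2-SVP. The three other levels are single points on those geometries: PBE0-D3(BJ)/def2-SVP, M06-2X/6-311+G(d,p) and ωB97X-D/def2-TZVP. Two questions stay open. How high is the barrier at each level, and how far does each stand from the level that found the geometry?

Unless something else is named, barriers are counted from the separated molecules and given in electronic energy, in the gas phase, at B3LYP-D3(BJ)/def2-SVP. The starting figure is a barrier that comes to 6.7 kcal/mol above the separated molecules, in electronic energy at B3LYP-D3(BJ)/def2-SVP in the gas phase. A sceptic asks at once for the next level, and the first single point brings a barrier that comes to 5.1 kcal/mol above the separated molecules, in electronic energy at PBE0-D3(BJ)/def2-SVP//B3LYP-D3(BJ)/def2-SVP in the gas phase. The second single point supplies a barrier that comes to 9.4 kcal/mol above the separated molecules, in electronic energy at M06-2X/6-311+G(d,p)//B3LYP-D3(BJ)/def2-SVP in the gas phase. The third delivers a barrier that comes to 12.4 kcal/mol above the separated molecules, in electronic energy at ωB97X-D/def2-TZVP//B3LYP-D3(BJ)/def2-SVP in the gas phase.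

The far end of the path needs the same scrutiny: what separates the molecules of the two sides? The geometry's own level assigns a reaction energy that comes to -42.9 kcal/mol between the separate, relaxed molecules of the two sides, in electronic energy at B3LYP-D3(BJ)/def2-SVP in the gas phase. The first single point assigns a reaction energy that comes to -52.3 kcal/mol between the separate, relaxed molecules of the two sides, in electronic energy at PBE0-D3(BJ)/def2-SVP//B3LYP-D3(BJ)/def2-SVP in the gas phase. The second comes out with a reaction energy that comes to -44.9 kcal/mol between the separate, relaxed molecules of the two sides, in electronic energy at M06-2X/6-311+G(d,p)//B3LYP-D3(BJ)/def2-SVP in the gas phase. The third comes out with a reaction energy that comes to -44.2 kcal/mol between the separate, relaxed molecules of the two sides, in electronic energy at ωB97X-D/def2-TZVP//B3LYP-D3(BJ)/def2-SVP in the gas phase.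

That leaves the second question, the distance of each barrier from the starting figure, taken in the same order. For the first single point, from B3LYP-D3(BJ)/def2-SVP to PBE0-D3(BJ)/def2-SVP//B3LYP-D3(BJ)/def2-SVP the barrier, counted from the separated molecules, falls by 1.6 kcal/mol; both barriers are in electronic energy in the gas phase. For the second, from B3LYP-D3(BJ)/def2-SVP to M06-2X/6-311+G(d,p)//B3LYP-D3(BJ)/def2-SVP the barrier, counted from the separated molecules, rises by 2.7 kcal/mol; both barriers are in electronic energy in the gas phase. And for the third, from B3LYP-D3(BJ)/def2-SVP to ωB97X-D/def2-TZVP//B3LYP-D3(BJ)/def2-SVP the barrier, counted from the separated molecules, rises by 5.7 kcal/mol; both barriers are in electronic energy in the gas phase.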